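Bonds to track in `C/C(CC#N)=[C:3]1\[CH2:5][C:8](=O)[O:9]1>>CC(CC#N)=[C:3]=[O:9].O=[C:8]=[CH2:5]`: C5-C3 and C8-O9 both break, and no bond forms between atoms that were apart. Note to self: the reactant is a four-membered lactone, with three carbons and one oxygen in the ring. Reading the ring from the alkene end: C3 is joined to C5 and to O9, C5 is a methylene carbon with two hydrogens, and C8, between C5 and O9, is the carbonyl carbon. Outside the ring, C3 carries an exocyclic double bond to a carbon bearing a methyl group and a cyanomethyl group. C8 bears just its carbonyl oxygen, with no other group on it. The four-membered ring comes apart into two molecules, each a ketene. In the small one, C5-C8 rises to a double bond, and C5 is now the methylene end of the parent ketene. In the large one, O9-C3 rises to a double bond, the former ring oxygen is now a terminal oxygen, and C3 is the central carbon of a ketene with two double bonds.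
This reaction's class has a card (the numbers of one class's reactions, counted together), which rests on 54 reactions of our own computing; each is, as drawn, a [2+2] cycloreversion of a 4-alkylidene beta-lactone to two ketenes; without exception they start from a beta-lactone with no group at position 3 and an exocyclic double bond at position 4 whose outer carbon bears either one group or methyl and a second group, a 4-isopropylidene beta-lactone with one group at position 3, or a 4-methylene beta-lactone with methyl and a second group at position 3. Electronic energies throughout, at ωB97M-V/def2-TZVP//B3LYP-D3(BJ)/def2-SVP in the gas phase; barriers are measured from the minimum at the reactant end of the path. From 45.1 kcal/mol to 54.1 kcal/mol run the middle eight tenths of the card's barriers; the median of all is 49.7 kcal/mol. How far the median of the others carries as an estimate, the members show: left out in turn and given it, they are missed by 2.6 kcal/mol on the mean; for 52% of them it lies within two kcal/mol. Left out in its turn, this reaction is given 49.6 kcal/mol. Computed for this reaction itself, the barrier is 50.4 kcal/mol. Of the card's barriers eight in ten fill a range, and this one lies inside it. The estimate is 0.8 kcal/mol too low; this miss is smaller than the card's mean error, 2.6 kcal/mol. At the saddle point, the card has C5-C3 between 1.61 Å and 1.77 Å in eight of ten reactions and estimates 1.65 Å; calculated: 1.64 Å; the card has C8-O9 between 2.32 Å and 2.46 Å in eight of ten reactions and estimates 2.41 Å; calculated: 2.46 Å.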